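Start with what you can read off the drawings. The diazo partner in both reactions is `CC[CH:8]=[N+:9]=[N-:7]`, with an ethyl group on C8. The alkyne is `[CH:2]#[C:6]C(OC)OC` in one reaction and `[CH:2]#[C:6]c1ncco1` in the other. The first carries a dimethoxymethyl group on C6, the second an oxazol-2-yl group on C6, and in both alkynes C2, the neighbour of C6 across the triple bond, carries only hydrogen. Here is the dimethoxymethyl reaction as drawn: `CC[CH:8]=[N+:9]=[N-:7].COC(OC)[C:6]#[CH:2]>>CC[C@@H:8]1[N:9]=[N:7][C:6](C(OC)OC)=[CH:2]1`. You can see that C8-C2 forms and N7-C6 forms, and a ring of five atoms closes. The oxazol-2-yl reaction forms the same two bonds. So where does the change sit? It sits directly on C6, an atom that gains a bond.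

What should that change do? The forecaster reasoned that an alkyl diazo compound would meet a lower barrier with an electron-poor alkyne. It thought an extended pi system should help too, by letting charge at C6 spread out. The forecaster pictured the dimethoxymethyl group as a saturated carbon that would withdraw weakly and offer no conjugation with the triple bond. The forecaster judged that the oxazol-2-yl ring would conjugate directly with the alkyne and lower its accepting orbital. It expected the ring nitrogen to take up negative character from C6. The forecaster concluded that the oxazol-2-yl member should have the lower barrier. It guessed a size for the gap as well.

Here the level is ωB97M-V/def2-TZVP//B3LYP-D3(BJ)/def2-SVP in the gas phase, energies are told in electronic energy and a barrier is measured from the separated molecules, save where something else is named. On the direction of the effect, the blind forecast that the oxazol-2-yl member would have the lower barrier holds: the barrier in electronic energy above the separated molecules at ωB97M-V/def2-TZVP//B3LYP-D3(BJ)/def2-SVP in the gas phase for the oxazol-2-yl member, 10.9 kcal/mol, is lower than that for the dimethoxymethyl member, 12.2 kcal/mol. The blind forecast of 2.5 kcal/mol for the gap by which the oxazol-2-yl member would lie below the other, both barriers taken in electronic energy above the separated molecules at ωB97M-V/def2-TZVP//B3LYP-D3(BJ)/def2-SVP in the gas phase, came out 1.2 kcal/mol too large, which counts as a hit. How far apart do the two barriers stand? The barrier in electronic energy above the separated molecules at ωB97M-V/def2-TZVP//B3LYP-D3(BJ)/def2-SVP in the gas phase of the dimethoxymethyl member lies 1.3 kcal/mol above that of the oxazol-2-yl member.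

Now look at the two transition states, and you need one definition to do it: by bond order is meant the Wiberg bond order in the IAO basis, at B3LYP-D3(BJ)/def2-SVP. The group stands on C6, and the new bond at C6 is N7-C6. The other new bond is C8-C2. How far has each one come? The two members are about the same in the mean share of their change in bond order that the two forming bonds have made, the share of its change in bond order that C8-C2 has made and the share of its change in bond order that N7-C6 has made, all at the transition state. Where on the path do you find these saddle points? The transition state is early in both members. Now turn to the oxazol-2-yl ring's case. C8-C2 is further along than N7-C6 at the transition state of the oxazol-2-yl member. How evenly do the two bonds change in each case? The synchronicity at the transition state of the dimethoxymethyl member, 0.82, is larger than that at the transition state of the oxazol-2-yl member, 0.66.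

Where does the step end? The reaction energy in electronic energy between the separate, relaxed molecules of the two sides at ωB97M-V/def2-TZVP//B3LYP-D3(BJ)/def2-SVP in the gas phase for the dimethoxymethyl member, -60.9 kcal/mol, is higher than that for the oxazol-2-yl member, -62.1 kcal/mol. One more comparison closes the case. The barrier in electronic energy above the separated molecules at B3LYP-D3(BJ)/def2-SVP in the gas phase for the dimethoxymethyl member, 8.9 kcal/mol, is higher than that for the oxazol-2-yl member, 7.3 kcal/mol.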